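Find the bonds that have to be made and broken, by their atom labels, in this reaction: `O=C(c1ccc(OC[C:5]#[CH:8])cc1)c1cccc(Cn2ccnc2)c1.Fc1ccc(C[N:3]=[N+:7]=[N-:2])cc1>>O=C(c1ccc(OC[c:5]2[cH:8][n:3](Cc3ccc(F)cc3)[n:7][n:2]2)cc1)c1cccc(Cn2ccnc2)c1`. Two bonds have to form, C8-N3 and C5-N2, and the drawing shows none that breaks. Read left to right, the step is a cycloaddition of an azide to a terminal alkyne that gives the 1,4-triazole.

Now, what sits on the reacting atoms? C8 is the terminal alkyne carbon and bears one hydrogen. C5, joined to it by the triple bond, bears a methylene group, and an ether oxygen ties that methylene to a benzene ring. The ketone on that ring links it to a second benzene ring, which carries the imidazole through another methylene. On the azide, N3 bears the fluorobenzyl group, N7 is the central nitrogen with the formal positive charge, and N2 is the terminal nitrogen with the formal negative charge. The product holds a five-membered triazole ring. The bonds C8-C5, N3-N7 and N7-N2 stand on both sides of the arrow.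

So what do you ask of the transition state? How long are the two forming bonds there, and which is the shorter? Here is your answer: C8-N3 at the saddle, 2.09 Å, is shorter than C5-N2, 2.18 Å.

And what about the bonds between the atoms of each partner? For the next numbers, note that charges and Wiberg bond orders are those of GFN2-xTB. The two forming bonds carry a bond order of 0.27 for C8-N3 at the saddle point and a bond order of 0.26 for C5-N2. The alkyne has a bond order of 2.58 for C8-C5. The azide has a bond order of 1.47 for N3-N7 and a bond order of 2.10 for N7-N2.

Now look across the arrow. The triazole ring has C8-N3 of length 1.35 Å at the path's end and C5-N2 measuring 1.36 Å at the product end.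

How large is the barrier, then?

OrbMol v2 (a neural network potential) provided the geometries and energies. The potential approximates ωB97M-V/def2-TZVPD. Energies and geometries both carry a correction from a small network taught on related steps at the potential's target DFT level. Note that the measure is gas-phase electronic energy, from the separated molecules. This step has a barrier of 13.5 kcal/mol. The path was followed from one initial conformer.

And where does the step finish? It closes with a -80.5 kcal/mol reaction energy, between the separate, relaxed molecules of the two sides.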